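In `FC(F)(F)[C:3]#[N+:5][O-:6]` the trifluoromethyl group sits on C3, next to N5, and the formal charges stand on N5 and O6. In `CCOC(=O)[C:7]#[CH:9]` the ester group sits on C7, and the neighbouring C9 bears a hydrogen. The reaction as drawn is `FC(F)(F)[C:3]#[N+:5][O-:6].CCOC(=O)[C:7]#[CH:9]>>CCOC(=O)[c:7]1[c:3](C(F)(F)F)[n:5][o:6][cH:9]1`. As drawn, from left to right, this step is a 1,3-dipolar cycloaddition of a nitrile oxide to an alkyne. Two bonds form, C3-C7 and O6-C9. The product ring holds five atoms, C3, N5, O6, C9 and C7, and the formal charges are gone. The trifluoromethyl group and the ester group now stand on neighbouring ring carbons, while the hydrogen stays on C9, beside O6.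

How high is the saddle point between these two ends of the path? Does its height remain a single number when the kind of energy changes, and what does the choice of standard state do to it? Unless the sentence names something else, read every energy as electronic energy at ωB97M-V/def2-TZVP on geometries from B3LYP-D3(BJ)/def2-SVP in the gas phase and every barrier as measured from the separated molecules. On this footing the calculation assigns the step a 10.8 kcal/mol barrier at ωB97M-V/def2-TZVP//B3LYP-D3(BJ)/def2-SVP in the gas phase, in electronic energy, above the separated molecules.

Zero-point energy comes in next, and the step then has an 11.4 kcal/mol barrier at ωB97M-V/def2-TZVP//B3LYP-D3(BJ)/def2-SVP in the gas phase, in electronic energy with zero-point energy, above the separated molecules. Thermal terms lead on to enthalpy, where the calculation arrives at an 11.0 kcal/mol barrier at ωB97M-V/def2-TZVP//B3LYP-D3(BJ)/def2-SVP in the gas phase, in enthalpy, above the separated molecules. The free energy brings a new picture of the same saddle point, with a 26.0 kcal/mol barrier at ωB97M-V/def2-TZVP//B3LYP-D3(BJ)/def2-SVP in the gas phase, in free energy (harmonic, 1 atm), above the separated molecules. At B3LYP-D3(BJ)/def2-SVP in the gas phase, free energy (harmonic, 1 atm) in place of electronic energy raises the barrier, counted from the separated molecules, by 15.2 kcal/mol. Treating the low modes after Grimme gives a 25.9 kcal/mol barrier at ωB97M-V/def2-TZVP//B3LYP-D3(BJ)/def2-SVP in the gas phase, in free energy (low modes after Grimme, 1 atm), above the separated molecules.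

One choice remains open. For a dissolved species, the standard state of a free energy is the fixed reference concentration at which its molar free energy is quoted. On that reference state the harmonic treatment yields a 24.1 kcal/mol barrier at ωB97M-V/def2-TZVP//B3LYP-D3(BJ)/def2-SVP in the gas phase, in free energy (harmonic, 1 M), above the separated molecules. The low modes after Grimme on the same reference state yield a 24.0 kcal/mol barrier at ωB97M-V/def2-TZVP//B3LYP-D3(BJ)/def2-SVP in the gas phase, in free energy (low modes after Grimme, 1 M), above the separated molecules.

The path ends at the ring. The step has a reaction energy of -90.1 kcal/mol at ωB97M-V/def2-TZVP//B3LYP-D3(BJ)/def2-SVP in the gas phase, in electronic energy, between the minima at the two ends of the path. The geometry method gives a reaction energy of -83.7 kcal/mol at B3LYP-D3(BJ)/def2-SVP in the gas phase, in electronic energy, between the minima at the two ends of the path.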